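Which bonds have to be made and broken in `COC(=O)C[C:4]#[N+:7][S-:5].c1coc([CH:6]=[CH2:1])c1>>COC(=O)C[C:4]1=[N:7][S:5][CH2:1][C@H:6]1c1ccco1`? Two bonds form, C4-C6 and S5-C1, and none breaks outright. Two others give up order: C4-N7 is a triple bond on the left and a double bond on the right, and C6-C1 drops to a single bond.

Now read the partners one at a time. What is `COC(=O)C[C:4]#[N+:7][S-:5]`? Start at the ester group: its carbonyl carbon is joined to a methylene group, and that methylene carries C4. From C4 a triple bond runs to N7, which bears a formal plus charge, and N7 ends in S5, which bears a formal minus charge. So you have a chain of three atoms, C4, N7 and S5, with a carbon at one end and a sulfur at the other. And `[CH2:1]=[CH:6]c1ccco1`? That is a furan ring with a vinyl group on the carbon next to the ring oxygen. C6 is the vinyl carbon joined to the ring and carries one hydrogen; C1 is the methylene end.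

Which end goes where? Read it off `COC(=O)C[C:4]1=[N:7][S:5][CH2:1][C@H:6]1c1ccco1`. There S5 is bonded to C1, and C4 is bonded to C6, which still carries the furan ring. N7 stays bonded to both C4 and S5. Each end of the chain has picked up one vinyl carbon, so a ring closes. How big is it? The product as drawn holds a new five-membered ring of three carbons, one nitrogen and one sulfur, with one carbon-nitrogen double bond in it. The formal charges are gone, the furan ring and the ester group are unchanged, and the product has one stereocentre, at C6.

How high is the barrier of this step?

Energies are electronic, at B3LYP-D3(BJ)/def2-SVP; the barrier is counted from the complex of the two partners; each number in a solvent rests on single points at the gas-phase geometries and is set against the gas phase; 0.5 kcal/mol or less counts as about the same. For this ring closure the calculation finds a barrier of 10.7 kcal/mol in the gas phase. Acetonitrile raises the barrier by 1.7 kcal/mol in the conductor-like model and raises it by 1.7 kcal/mol in SMD. Toluene raises the barrier by 0.8 kcal/mol in the conductor-like model and raises it by 0.9 kcal/mol in SMD. In the conductor-like model the barrier comes out 0.9 kcal/mol higher in acetonitrile than in toluene. By charge is meant the IAO charge. The labelled atoms are C1 and C6 of the vinyl group and C4, N7 and S5 of the chain: at them C4-C6 and S5-C1 form, C4-N7 goes from a triple to a double bond, and C6-C1 drops to a single bond. Signs aside, the labelled atoms bear about as much charge at the transition state as at the reactant end of the path. Of every 100 steps computed alike whose labelled atoms bear about as much charge, signs aside, at the transition state, acetonitrile in the conductor-like model lowers the barrier in 46, leaves it about the same in 36 and raises it in 18: this step is one of the 18 with the higher barrier; in SMD acetonitrile raises this step's barrier.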